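In `c1(C(F)(F)F)cc(NC(Nc2ccc(cc2)Oc2c3c(n([cH:4][cH:6]3)C)ncn2)=O)ccc1Cl.[CH3:7]>>[CH:6]1[C@H:4](N(c2ncnc(c12)Oc1ccc(cc1)NC(=O)Nc1ccc(Cl)c(c1)C(F)(F)F)C)[CH3:7]`, one bond has to be made, C4-C7, and none of the drawn bonds has to be broken. The drawing shows an addition of a small carbon radical to a carbon of a five-membered aromatic ring. C7 is the carbon of the methyl radical and bears three hydrogens. C4 is a ring carbon with one hydrogen, bonded to C6 and to the ring nitrogen that carries the methyl group of the substrate. C6 also bears one hydrogen, and its other ring neighbour is a fusion carbon shared with the six-membered ring, which holds two nitrogens and the aryloxy group. In the substrate, C4-C6 belongs to the aromatic five-membered ring. In the product, C4 carries a hydrogen, C7 and the nitrogen besides C6, C4-C6 drops to a single bond, and the unpaired electron is drawn on C6.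

How close do C4 and C7 stand at the transition state? How far has the ring bond changed there? What is the barrier, and where does the step finish?

The transition state has C4-C7 of length 2.25 Å in the transition structure and C4-C6 at 1.39 Å at the saddle. Set against these, the ring bond shows C4-C6 at 1.36 Å at the reactant end. The two bonds then appear as C4-C7 at 1.53 Å at the product end of the path and C4-C6 at 1.50 Å at the path's end.

For the energies, the scale is gas-phase electronic energy, from the isolated molecules. A neural network potential named OrbMol v2 yielded both geometries and energies. Addition of the methyl radical to C4 faces a 6.9 kcal/mol barrier. Overall, this step has a -26.2 kcal/mol reaction energy, between the separated, relaxed molecules of the two sides. The path began from a single starting conformer. The potential was fitted to ωB97M-V in def2-TZVPD. To agree with DFT on like steps, the energy of the separated reactants was raised by four tenths of a kcal/mol.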